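`C[Si](C)(C)[N:5]=[N+:6]=[N-:8].Fc1cccc([C:9]#[CH:7])c1`

Two bonds have to be made, N5-C7 and N8-C9, in `C[Si](C)(C)[N:5]=[N+:6]=[N-:8].Fc1cccc([C:9]#[CH:7])c1>>C[Si](C)(C)[n:5]1[n:6][n:8][c:9](-c2cccc(F)c2)[cH:7]1`. N5, N6 and N8 stay linked to one another, and C7 stays joined to C9. The product has a five-membered ring, running N5, N6, N8, C9, C7 and back to N5. The trimethylsilyl group stays on N5, the fluorophenyl ring stays on C9, and C7 keeps its hydrogen.

As drawn, from left to right, this step is a 1,3-dipolar cycloaddition of an azide to an alkyne.

Two things are open. How high is the barrier of this step? And once a figure stands, what is it a figure of: which kind of energy, counted from which starting point?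

Here the level is ωB97M-V/def2-TZVP//B3LYP-D3(BJ)/def2-SVP in the gas phase, energies are told in electronic energy and a barrier is measured from the separated molecules, save where something else is named. In the calculation, reaching the saddle point takes a barrier of 22.4 kcal/mol at ωB97M-V/def2-TZVP//B3LYP-D3(BJ)/def2-SVP in the gas phase, in electronic energy, above the separated molecules. That is the bare electronic energy, the first of several kinds to place.

What does zero-point energy do to the figure? With it in the count, the step has a barrier of 22.8 kcal/mol at ωB97M-V/def2-TZVP//B3LYP-D3(BJ)/def2-SVP in the gas phase, in electronic energy with zero-point energy, above the separated molecules.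

The next kind is enthalpy. The enthalpy of activation is the heat taken up, at constant pressure, in passing from the starting molecules to the saddle point. The calculation puts the step at a barrier of 22.6 kcal/mol at ωB97M-V/def2-TZVP//B3LYP-D3(BJ)/def2-SVP in the gas phase, in enthalpy, above the separated molecules.

Where does free energy place the saddle point? The harmonic treatment comes to a barrier of 34.9 kcal/mol at ωB97M-V/def2-TZVP//B3LYP-D3(BJ)/def2-SVP in the gas phase, in free energy (harmonic, 1 atm), above the separated molecules. Treating the low modes after Grimme, the count arrives at a barrier of 36.5 kcal/mol at ωB97M-V/def2-TZVP//B3LYP-D3(BJ)/def2-SVP in the gas phase, in free energy (low modes after Grimme, 1 atm), above the separated molecules.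

The standard state is still open. On the molar standard state, the harmonic treatment comes to a barrier of 33.0 kcal/mol at ωB97M-V/def2-TZVP//B3LYP-D3(BJ)/def2-SVP in the gas phase, in free energy (harmonic, 1 M), above the separated molecules. The low modes after Grimme, on that standard state, give a barrier of 34.6 kcal/mol at ωB97M-V/def2-TZVP//B3LYP-D3(BJ)/def2-SVP in the gas phase, in free energy (low modes after Grimme, 1 M), above the separated molecules.

All of these figures are counted from the separated molecules. From where else can the count begin? With the complex of the two partners as zero, the electronic energy gives a barrier of 27.8 kcal/mol at ωB97M-V/def2-TZVP//B3LYP-D3(BJ)/def2-SVP in the gas phase, in electronic energy, above the complex of the two partners. Enthalpy from the complex comes to a barrier of 26.7 kcal/mol at ωB97M-V/def2-TZVP//B3LYP-D3(BJ)/def2-SVP in the gas phase, in enthalpy, above the complex of the two partners. The harmonic free energy on the molar standard state, from the complex again, gives a barrier of 28.7 kcal/mol at ωB97M-V/def2-TZVP//B3LYP-D3(BJ)/def2-SVP in the gas phase, in free energy (harmonic, 1 M), above the complex of the two partners.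

Where does the step lead? The step has a reaction energy of -61.1 kcal/mol at B3LYP-D3(BJ)/def2-SVP in the gas phase, in electronic energy, between the minima at the two ends of the path. The path shows a reaction energy of -63.3 kcal/mol at ωB97M-V/def2-TZVP//B3LYP-D3(BJ)/def2-SVP in the gas phase, in electronic energy, between the minima at the two ends of the path.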